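`[RhH2+:3]<-1<-2(<-[OH]C)(<-[P:6](c3ccccc3)(CC[P:2]1(c1ccccc1)c1ccccc1)c1ccccc1)<-[CH2:1]=[CH:4]2Cc1c2c(nn1-c1ccc(O)cc1)ccc(O)c2`

You asked what moves in this step, and the answer starts with what stays: the ring through Rh3, P2 and P6, the phenyl groups on both phosphorus atoms, the oxygen donor, the hydrogen that remains on Rh3, and the indazole with its hydroxyphenyl group all come through untouched. Here is the step: `[RhH2+:3]<-1<-2(<-[OH]C)(<-[P:6](c3ccccc3)(CC[P:2]1(c1ccccc1)c1ccccc1)c1ccccc1)<-[CH2:1]=[CH:4]2Cc1c2c(nn1-c1ccc(O)cc1)ccc(O)c2>>[RhH+:3]<-1(<-[P:2](c2ccccc2)(c2ccccc2)CC[P:6]1(c1ccccc1)c1ccccc1)(<-[OH]C)[C@H:4](Cc1n(nc2c1cc(O)cc2)-c1ccc(O)cc1)[CH3:1]`. The source of the coordinates and energies is OrbMol v2, a neural network potential. Start by reading the drawing from the metal outward. An arrow shows a ligand atom that lends electrons to the metal, and neighbouring carbons with arrows are held side-on as one unit. In the starting complex Rh3 bears bis(diphenylphosphino)ethane and methanol. Beside those sit the unnamed hydrogen, H3, and the alkene C1-C4, whose carbon C1 is the bare end and whose carbon C4 carries a methylene link to the indazole. As drawn, the step is an insertion of an alkene into one rhodium-hydrogen bond of a cationic dihydride. The atoms doing the work are Rh3, H3, C1 and C4. C1-H3 forms, and Rh3-H3 and Rh3-C1 pass into an agostic contact. On the end side C4 sits on Rh3 as an alkyl carbon with that same methylene link, and C1 has become a methyl group.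

That leaves some questions for the drawing. Where does the alkene point before H3 moves? The alkene starts lined up with the bond from Rh3 to H3, so no turn is in the barrier. Does the end side tell the whole story of H3? Though it is not drawn, at the end H3 and C1 are still held by Rh3, an agostic contact. What charge does the complex carry, and does it have a partner? The whole carries one positive charge in all, with no counterion. How many ligand arrangements were tried? One arrangement of the ligands was computed.

Now follow the shape through the three points, starting with the hydrogen on the move. At the top Rh3-H3 reads 1.62 Å; it is 1.57 Å at the outset and 1.85 Å at the finish. Next comes the carbon that takes it. Rh3-C1 runs from 2.28 Å through 2.24 Å at the top to 2.32 Å. Then look at the other alkene carbon. Rh3-C4 goes from 2.14 Å at the top to 2.05 Å at the finish. Inside the alkene unit, the story runs like this. At the outset C4-C1 is 1.37 Å, at the top 1.42 Å, at the finish 1.49 Å. Then turn to the phosphorus atoms. Rh3-P2 moves from 2.39 Å through 2.33 Å at the top to 2.24 Å, and Rh3-P6 is 2.27 Å at the outset, 2.32 Å at the top and 2.36 Å at the finish. Finally comes the new bond. At the finish C1-H3 measures 1.19 Å. The saddle-point length of C1-H3 is left out, as the method fixes it less well.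

What remains is the energy. OrbMol v2 approximates ωB97M-V/def2-TZVPD, and a small network trained at this level on like steps corrected the electronic energies. The electronic energies contain no zero-point energy, while a hydrogen moves in this step. Gas-phase electronic energy is meant, counted from the first minimum. From there the step needs a climb of 4.7 kcal/mol to the saddle point. One starting conformer lies behind the barrier. The end lies at 0.2 kcal/mol against the start, which counts as level.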